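What does the barrier of this step come to in two kinds of calculation, and what do I allow for on a next step of its class?

Let us begin with the groups around the reacting atoms. The ester carries a trifluoromethyl group on its carbonyl carbon, and on its alcohol side a chain of two methylene carbons that ends in a vinyl group. Drawn out with its labels, the step is `C=C[CH2:8][CH2:4][O:1][C:2](C(F)(F)F)=[O:5]>>C=C[CH:8]=[CH2:4].FC(F)(F)[C:2](=[O:1])[OH:5]`. The step drawn here, read from left to right, is an ester pyrolysis (syn elimination of an acid from a carboxylic or carbonic ester).

Now take the reactant atom by atom. C2 bears the trifluoromethyl group, the carbonyl oxygen O5 and the ester oxygen O1. O1 links C2 to C4. C4 is a methylene carbon with two hydrogens, bonded to O1 and to C8. C8 is a methylene carbon as well, and it bears H8, a second hydrogen and the vinyl group. H8 therefore stands on the carbon next to the one that carries the ester oxygen.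

H8-C8 breaks and H8-O5 forms, so H8 passes from carbon to the carbonyl oxygen. C4-O1 breaks, which parts the ester oxygen from the chain. C8-C4 rises to a double bond that stands next to the vinyl group, so the hydrocarbon product is butadiene, `C=C[CH:8]=[CH2:4]`. O1-C2 rises to a double bond and C2-O5 drops to a single bond, so the two oxygens trade roles on C2. O5 now bears the former H8, and the other product is trifluoroacetic acid, `[O:1]=[C:2]([OH:5])C(F)(F)F`. At the saddle point, the reacting atoms H8, C8, C4, O1, C2 and O5 form a ring of six atoms.

Electronic energies in the gas phase, barriers from the reactant at its lowest located minimum; both levels on geometries from B3LYP-D3(BJ)/def2-SVP. This step's barrier is 45.8 kcal/mol at B3LYP-D3(BJ)/def2-SVP and 44.2 kcal/mol at B3LYP-D3(BJ)/def2-TZVP: it moves by -1.6 kcal/mol. The class's own record, 202 steps computed alike: a median move of -1.0 kcal/mol, eight of ten from -1.7 kcal/mol to +0.1 kcal/mol: this step lies inside that span. The barrier at B3LYP-D3(BJ)/def2-SVP with the class's median added came within 1.1 kcal/mol of the barrier at B3LYP-D3(BJ)/def2-TZVP in eight of ten or more of these steps: allow for as much on a next step of the class. This step's own sum, 44.8 kcal/mol, misses its barrier at B3LYP-D3(BJ)/def2-TZVP by 0.6 kcal/mol: within the allowance; taken as it is, the barrier at B3LYP-D3(BJ)/def2-SVP misses that at B3LYP-D3(BJ)/def2-TZVP by 1.6 kcal/mol; this step is itself among the 202 steps counted.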